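Start with the drawing, and look at what sits on the reacting atoms: `CO[Si](OC)(OC)[C@@H:6]([O:3][CH:8]=[CH2:2])[CH:5]=[CH2:4]>>CO[Si](OC)(OC)/[CH:6]=[CH:5]/[CH2:4][CH2:2][CH:8]=[O:3]`. C6 carries the trimethoxysilyl group, a hydrogen, the oxygen O3 and the vinyl carbon C5, whose double bond runs out to the methylene end C4. O3 in turn is bound to C8, and C8 has a double bond to the methylene end C2. Read along the chain and you pass C2, C8, O3, C6, C5 and C4: six atoms, with a double bond at each end.

Now compare the two sides of the drawing. C2-C4 forms and O3-C6 breaks. C8-O3 rises to a double bond, which gives the aldehyde group, and C6-C5 rises to a double bond with the silyl group on C6. C2-C8 drops to a single bond, and so does C5-C4. The step drawn here, read from left to right, is a Claisen-type [3,3]-sigmatropic rearrangement of an allyl vinyl or allyl aryl ether, sulfide or amine. At the transition state these six atoms form a ring, and its shape is a boat.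

What would you expect from the structures alone? The forecaster reasoned that the trimethoxysilyl group on C6 would weaken O3-C6. It expected that bond to lengthen ahead of the forming C2-C4 bond. The forecaster judged that the cyclic reorganisation of the bonds would keep the transition state central. The forecaster pictured a single stage through one transition state. The forecaster reasoned that a boat form of the ring would cost more than a chair, and it expected the silyl group to lower the barrier slightly.

Now walk the path, and fix the terms as you set out. The bond orders are of Wiberg's kind, in the IAO basis. For the energies, unless the sentence names something else, read every energy as electronic energy at B3LYP-D3(BJ)/def2-SVP in the gas phase and every barrier as measured from the minimum at the reactant end of the path.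

Put your eye on C2-C4 and O3-C6: 2% into the stretch of the path in which the bonds change, the electronic energy at B3LYP-D3(BJ)/def2-SVP in the gas phase stands at 14.4 kcal/mol above the minimum at the reactant end of the path; C2-C4 is 2.93 Å long (bond order 0.02), O3-C6 is 1.51 Å long (0.84).

Where does the transition state lie? The transition state lies at 43% of the stretch of the path in which the bonds change. The blind forecast that the transition state would be central holds: at the transition state the two forming and breaking bonds stand, on average, at 42% of their change in bond order; under 40% counts as early and over 60% as late, so it is central; the per cent of the stretch measures something else, the place on the way.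

Do C2-C4 and O3-C6 change side by side or one after the other? O3-C6 has made half of its change by 35% of the stretch of the path in which the bonds change, and C2-C4 has made half of its change by 63% of that stretch. On their sequence, the blind forecast that O3-C6 would change before C2-C4 along the path holds: along the path O3-C6 changes before C2-C4. And the path as a whole? The forecast that the path would run in one stage holds: along the path the bonds change in one stage.

How high is the barrier? The calculation gives a 32.8 kcal/mol barrier at ωB97M-V/def2-TZVP//B3LYP-D3(BJ)/def2-SVP in the gas phase, in electronic energy, above the minimum at the reactant end of the path. Beside it stands a 25.7 kcal/mol barrier at B3LYP-D3(BJ)/def2-SVP in the gas phase, in electronic energy, above the minimum at the reactant end of the path. The blind forecast of 34.0 kcal/mol for the barrier in electronic energy above the minimum at the reactant end of the path at B3LYP-D3(BJ)/def2-SVP in the gas phase turned out 8.3 kcal/mol too high.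

Look once again at C2-C4 and O3-C6: 97% into the stretch of the path in which the bonds change, the electronic energy at B3LYP-D3(BJ)/def2-SVP in the gas phase stands at 0.4 kcal/mol below the minimum at the reactant end of the path; C2-C4 is 1.73 Å long (bond order 0.88), O3-C6 is 2.45 Å long (0.03). The path goes on beyond the point at 97% of that stretch: the energy there is still 19.9 kcal/mol above the minimum at the product end of the path. The step has a -20.3 kcal/mol reaction energy at B3LYP-D3(BJ)/def2-SVP in the gas phase, in electronic energy, between the minima at the two ends of the path.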